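`O=[C:3]=[C:6](F)F.CC(C)(C)[C:1]#[C:9]C`

Two new bonds have to be made, C6-C9 and C3-C1, and the whole change stands in one line: `O=[C:3]=[C:6](F)F.CC(C)(C)[C:1]#[C:9]C>>CC(C)(C)[C:1]1=[C:9](C)[C:6](F)(F)[C:3]1=O`. The step drawn here, read from left to right, is a [2+2] cycloaddition of a ketene with an alkyne to a cyclobutenone. A name settles nothing, so read the atoms one by one. On the left, C3 is bonded to the oxygen and to C6, and C6 carries both fluorines. In the alkyne, C1 carries the tert-butyl group, C9 carries the methyl group, and C1-C9 is a triple bond. On the right, C3 is bonded to C1 and C6 to C9, so the carbon with the oxygen stands next to the carbon with the tert-butyl group, and the carbon with the fluorines next to the carbon with the methyl group. C3 and C6 stay bonded to each other on both sides of the arrow, as do C1 and C9. C6-C3 drops to a single bond, and C1-C9 is a double bond on the right. The drawn product holds a four-membered ring.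

The drawing leaves open where the barrier stands, how high it is and which bond arrives when. Any number needs its terms: what follows is electronic energy at B3LYP-D3(BJ)/def2-SVP in the gas phase, with each barrier counted from the complex of the two partners, wherever nothing else is named. And for the bonds, the bond orders are of Wiberg's kind, in the IAO basis.

Where, then, does the transition state lie? 16% of the stretch of the path in which the bonds change lies before the transition state. How high does the calculation place it? The climb comes out as a 4.3 kcal/mol barrier at B3LYP-D3(BJ)/def2-SVP in the gas phase, in electronic energy, above the complex of the two partners, and beside it stands a 5.9 kcal/mol barrier at ωB97M-V/def2-TZVP//B3LYP-D3(BJ)/def2-SVP in the gas phase, in electronic energy, above the complex of the two partners. How far have C3-C1 and C6-C9 changed at that saddle point? At the transition state the two forming bonds stand, on average, at 19% of their change in bond order; under 40% counts as early and over 60% as late, so it is early; the per cent of the stretch measures something else, the place on the way. And does that average hide a difference within the pair? C3-C1 is further along than C6-C9 at the transition state.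

What do C3-C1 and C6-C9 measure a stretch further on? Once 25% of the stretch of the path in which the bonds change lies behind, the electronic energy at B3LYP-D3(BJ)/def2-SVP in the gas phase has come to 2.7 kcal/mol above the complex of the two partners; C6-C9 measures 2.69 Å (bond order 0.16), C3-C1 measures 1.67 Å (0.62). Are these two bonds changing together, or one after the other? Along the path C6-C9 lags behind C3-C1. At what place on the path has each made half of its change? C3-C1 reaches half of its change at 22% of the stretch of the path in which the bonds change, and C6-C9 reaches half of its change at 70% of that stretch. The path runs in two stages through a single transition state, with no minimum between them.

What do C6-C9 and C3-C1 measure near the close of the stretch? Once 99% of the stretch of the path in which the bonds change lies behind, the electronic energy at B3LYP-D3(BJ)/def2-SVP in the gas phase has come to 33.3 kcal/mol below the complex of the two partners; C6-C9 measures 1.65 Å (bond order 0.89), C3-C1 measures 1.48 Å (0.99). The path goes on beyond the point at 99% of that stretch: the energy there is still 36.0 kcal/mol above the minimum at the product end of the path. The calculation puts the whole step at a -69.3 kcal/mol reaction energy at B3LYP-D3(BJ)/def2-SVP in the gas phase, in electronic energy, between the minima at the two ends of the path.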